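Take the reacting atoms as drawn, and you will see a trimethylsilyl group on a nitrogen, right next to a carbonyl group: `C[N:2]([C:7](c1cccnc1)=[O:6])[Si:8](C)(C)C>>C/[N:2]=[C:7](\c1cccnc1)[O:6][Si:8](C)(C)C`. As drawn, from left to right, this step is a 1,3-shift of a silyl group from nitrogen to oxygen.

Now read the left side with me. What is this molecule? It is an amide, and its nitrogen, N2, carries no hydrogen. N2 has three neighbours: a methyl group, the trimethylsilyl group through Si8, and the carbonyl carbon C7. What does C7 bear? It has a double bond to O6, and its third neighbour is a carbon of a pyridine ring. That ring has six atoms, and one ring atom lies between the carbon that holds C7 and the ring nitrogen. The ring has no bond on the list of changes, and neither does the methyl group on N2. What sits on silicon? Si8 carries three methyl groups, and these stay on it from left to right.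

Which bonds change, then? You can count them off the two drawings. Si8-O6 forms, and Si8-N2 breaks, so one bond to silicon is made and one is lost. N2-C7 rises to a double bond, and C7-O6 drops to a single bond. Each of those two keeps its pair of atoms and changes its order. What is new on the right? The product, `C/[N:2]=[C:7](/[O:6][Si:8](C)(C)C)c1cccnc1`, is an imidate: N2 bears its methyl group and a double bond to C7, and O6 bears the trimethylsilyl group.

Both barriers are electronic energies in the gas phase, counted from the reactant at its lowest located minimum, on geometries from B3LYP-D3(BJ)/def2-SVP. At B3LYP/def2-SVP this step's barrier is 15.7 kcal/mol, at B3LYP-D3(BJ)/def2-SVP 16.8 kcal/mol: a move by +1.1 kcal/mol. In its class, 92 steps computed alike, the same change comes to +1.0 kcal/mol in the median and to between +0.5 kcal/mol and +1.4 kcal/mol in eight of ten: this step lies inside that span. For a next step of this class computed alike: add the class's median to the barrier at B3LYP/def2-SVP and allow for 0.5 kcal/mol: in eight of ten or more of these steps the sum lay that near the barrier at B3LYP-D3(BJ)/def2-SVP. For this step the sum is 16.7 kcal/mol and the barrier at B3LYP-D3(BJ)/def2-SVP 16.8 kcal/mol: 0.1 kcal/mol apart, within the allowance; with nothing added the two barriers lie 1.1 kcal/mol apart; this step is one of the 92 steps counted.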